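`FC(F)[C:2]#[N+:9][CH2-:8].Fc1cc(F)cc([C:6]#[N:4])c1`

Student: How far does the barrier of this step differ from one level of theory to another?

Tutor: Start with the bonds that have to be made, C2-C6 and C8-N4, in the step `FC(F)[C:2]#[N+:9][CH2-:8].Fc1cc(F)cc([C:6]#[N:4])c1>>Fc1cc(F)cc([C:6]2=[N:4][CH2:8][N:9]=[C:2]2C(F)F)c1`. Take the left side. C2 carries the difluoromethyl group and is joined to N9, which bears the formal positive charge. N9 is joined to C8, the methylene end, which bears the formal negative charge. In the other molecule, C6 is the carbon of the cyano group and N4 is its nitrogen, and a benzene ring with two fluorine atoms is joined to C6. Now the right side. C2 is joined to C6 and C8 is joined to N4, and a five-membered ring of C2, C6, N4, C8 and N9 closes. C6-N4 and C2-N9 are each drawn triple on the left and double on the right.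

The step drawn here, read from left to right, is a 1,3-dipolar cycloaddition of a nitrile ylide to a cyano group.

The saddle point of this step and the minima on both sides were optimised at B3LYP-D3(BJ)/def2-SVP. Every other level here is a single point on those geometries. Two questions are open for this one saddle point. Which way does the barrier shift on going to another level, and by how much? And how high is the barrier at each level?

For all that comes now, energies are given in electronic energy at B3LYP-D3(BJ)/def2-SVP in the gas phase and a barrier is counted from the complex of the two partners, unless something else is named. Take the shift of one level, set against B3LYP-D3(BJ)/def2-SVP, ωB97X-D/6-311+G(d,p)//B3LYP-D3(BJ)/def2-SVP raises the barrier, counted from the complex of the two partners, by 1.3 kcal/mol; both barriers are in electronic energy in the gas phase. Now the barriers themselves, level by level.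

On the geometries optimised at B3LYP-D3(BJ)/def2-SVP, the saddle point's and those of the minima on both sides, the barrier in electronic energy above the complex of the two partners in the gas phase comes to 11.6 kcal/mol at B3LYP-D3(BJ)/def2-SVP, 10.5 kcal/mol at PBE0-D3(BJ)/def2-TZVP and 12.9 kcal/mol at ωB97X-D/6-311+G(d,p).

A third question concerns the two ends of the path: what is the reaction energy at each of these levels? Take them in the same order. The step carries a -57.5 kcal/mol reaction energy at B3LYP-D3(BJ)/def2-SVP in the gas phase, in electronic energy, between the minima at the two ends of the path. Next comes a -64.2 kcal/mol reaction energy at PBE0-D3(BJ)/def2-TZVP//B3LYP-D3(BJ)/def2-SVP in the gas phase, in electronic energy, between the minima at the two ends of the path. The third value is a -61.6 kcal/mol reaction energy at ωB97X-D/6-311+G(d,p)//B3LYP-D3(BJ)/def2-SVP in the gas phase, in electronic energy, between the minima at the two ends of the path.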